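Which bonds have to be made and broken, between which labelled atoms, can be read straight off the two sides: `O=[C:7]=[CH:8]/[CH:3]=[C:5](/c1ccc(C(F)(F)F)cc1)[CH:2]=[CH2:6]>>O=[C:7]1[CH2:6][CH:2]=[C:5](c2ccc(C(F)(F)F)cc2)[CH:3]=[CH:8]1`. The step drawn here, read from left to right, is a six-electron ring closure of a dienylketene to a cyclohexa-2,4-dienone. The left-hand molecule is an open chain of six carbons. One end is the ketene carbon C7, which carries the oxygen; the other end is C6, a terminal methylene with two hydrogens. Three carbon-carbon double bonds run along the chain: C7-C8, C3-C5 and C2-C6. Across C3-C5, as drawn, C8 stands cis to C2. The right-hand molecule is a six-membered ring ketone with two carbon-carbon double bonds in the ring. The one new bond is C7-C6, which ties the two ends of the chain to each other and closes that ring. No bond breaks outright. The rest of the work is a rewrite of the double bonds. C7-C8 drops to a single bond, C3-C5 drops to a single bond, and C2-C6 drops to a single bond. C8-C3 rises to a double bond, and C5-C2 rises to a double bond. C7 comes out as the ketone carbon of the ring, and C6 comes out as a ring methylene next to it. The one substituent on the carbon skeleton sits on C5: a phenyl ring with a trifluoromethyl group at its para position. C8, C3 and C2 each carry a single hydrogen. Everything here is at B3LYP-D3(BJ)/def2-SVP in the gas phase, the geometries and harmonic frequencies too; throughout this class one molecule becomes another; the two reaction energies told here are taken between the minima at the two ends of the path, as the product side's energy less the reactant side's; free energies are for ideal gases at 298.15 K, each species at 1 atm. The electronic reaction energy of this step, -27.8 kcal/mol, becomes -25.1 kcal/mol in free energy: the correction amounts to +2.7 kcal/mol. +1.6 kcal/mol is the entropy term by itself: with the count of molecules unchanged, translation carries over and rotation nearly so; the rest of the correction, +1.1 kcal/mol, is zero-point energy and thermal enthalpy. Taking every class together, over 550 computed steps in which one molecule becomes another, none larger than 23 non-hydrogen atoms, the median of the corrections is +0.7 kcal/mol and four in five fall between -1.8 kcal/mol and +3.6 kcal/mol; for any such step of a class not counted here: add 0.7 kcal/mol to its electronic reaction energy; margin 2.9 kcal/mol. Counting this class alone, 67 steps give a median correction of +2.8 kcal/mol, four in five between +2.4 kcal/mol and +3.3 kcal/mol; this step lies inside that range. For a further step of the class: add 2.8 kcal/mol to its electronic reaction energy to obtain the one in free energy; margin 0.5 kcal/mol, that range's farthest reach from its median; what the margin covers is the correction's spread, not the error of a reaction energy. Worked on this step, the rule by the count of molecules gives -27.1 kcal/mol; computed: -25.1 kcal/mol; 2.0 kcal/mol apart, inside the count's margin of 2.9 kcal/mol. Worked with the class's median, -27.8 kcal/mol plus 2.8 kcal/mol comes to -25.0 kcal/mol, 0.1 kcal/mol from the computed -25.1 kcal/mol, inside the class's margin of 0.5 kcal/mol; of the two the class's rule lands nearer.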